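`C=[CH:6][C:9](N)=O.N[OH:4]`

The ring in which the bonds change has four atoms at the saddle point: C9, C6, H4 and O4. The reaction as drawn is `C=[CH:6][C:9](N)=O.N[OH:4]>>N[O:4][C:9](N)=O.C=[CH2:6]`. In this step a carbon-hydrogen bond forms, a carbon-oxygen bond forms, a carbon-carbon bond breaks and a hydrogen-oxygen bond breaks; the steps of its class, steps that start from two molecules, taken from a public data set and computed anew, all share this pattern of bonds between the same elements. In the steps of one class the same bonds change and the same ones share an atom; the members have at most 10 non-hydrogen atoms.

The amide `C=[CH:6][C:9](N)=O` is acrylamide. C9 is its carbonyl carbon: it carries a doubly bonded oxygen, an amino group and a single bond to C6. C6 is the inner carbon of a vinyl group, with one hydrogen of its own and a double bond to a terminal methylene. Hydroxylamine, `N[OH:4]`, is the other molecule: O4 carries H4 and is bonded to the nitrogen of an amino group. O4-H4 breaks, and the hydrogen H4 passes to the carbon C6 as C6-H4 forms. In the same step C9-C6 breaks and C9-O4 forms. The new molecules are ethene, `C=[CH2:6]`, in which C6 now bears the former H4 beside its own hydrogen, and `N[O:4][C:9](N)=O`, in which C9 now bears O4 in place of the vinyl group, with O4 linking the carbonyl carbon to the amino nitrogen.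

B3LYP-D3(BJ)/def2-SVP, gas phase, for energies, geometries and harmonic frequencies alike; in this class two molecules meet at the saddle point, and both barriers count from the separated molecules. The zero-point energy is the vibrational energy left at absolute zero; the saddle point's share less the starting point's is added to the electronic barrier. This step's barrier is 62.4 kcal/mol in electronic energy and 59.8 kcal/mol with zero-point energy: a correction of -2.6 kcal/mol. Among 66 steps of this class the correction runs from -4.1 kcal/mol to -1.3 kcal/mol in four cases of five, with -3.2 kcal/mol as its median; the step told here lies inside that range. For a further step of the class: its electronic barrier less 3.2 kcal/mol, margin 1.9 kcal/mol: enough in at least four of five counted steps. Checked on this step itself: 59.2 kcal/mol from the rule, 59.8 kcal/mol from the calculation, a distance of 0.6 kcal/mol, inside the margin. With the geometries unchanged, a better level, ωB97M-V/def2-TZVP, gives this step an electronic barrier of 73.4 kcal/mol.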